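When someone asks me for the barrier of this step, which number do I give?

Let us begin with what is drawn, and with the groups around the reacting atoms: `COC(OC)[C:3]([C-:5](S(C)(=O)=O)[N+:2](C)=[CH2:8])=[O:4]>>COC(OC)[C:3]1=[C:5](S(C)(=O)=O)[N:2](C)[CH2:8][O:4]1`. On the left, C5 bears the negative formal charge and a methylsulfonyl group, and it is bonded to both N2 and C3. N2 bears the positive formal charge and a methyl group, and it is double-bonded to the methylene end, C8. C3 is a carbonyl carbon, double-bonded to O4, and it also carries the dimethoxymethyl group. On the right, C8-O4 is a new bond. N2-C8 drops to a single bond, C3-O4 drops to a single bond, and C5-C3 rises to a double bond. The product contains a ring of five atoms.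

The step drawn here, read from left to right, is a ring closure of an acyl azomethine ylide to a 4-oxazoline.

Three questions are open. How high is the saddle point? From where is its height counted? How far does the number move with the level of theory and with the surroundings?

Unless the sentence names something else, read every energy as electronic energy at ωB97M-V/def2-TZVP on geometries from B3LYP-D3(BJ)/def2-SVP in the gas phase and every barrier as measured from the reactant at its lowest located minimum. For this saddle point, the calculation finds a barrier of 3.6 kcal/mol above the reactant at its lowest located minimum, in electronic energy at ωB97M-V/def2-TZVP//B3LYP-D3(BJ)/def2-SVP in the gas phase.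

Now the starting point. This step starts from one molecule, and the path has an end of its own on that side. Counting from there gives a barrier of 3.6 kcal/mol above the minimum at the reactant end of the path, in electronic energy at ωB97M-V/def2-TZVP//B3LYP-D3(BJ)/def2-SVP in the gas phase.

Next, keep the geometries and change the level. On the geometries optimised at B3LYP-D3(BJ)/def2-SVP, the saddle point's and those of the minima on both sides, the barrier in electronic energy above the reactant at its lowest located minimum in the gas phase comes to 6.0 kcal/mol at B3LYP-D3(BJ)/def2-SVP, 4.7 kcal/mol at PBE0-D3(BJ)/def2-SVP, 4.9 kcal/mol at ωB97X-D/def2-SVP and 3.6 kcal/mol at ωB97M-V/def2-TZVP.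

Two of these values can also be read as shifts from the level of the geometry. Going from B3LYP-D3(BJ)/def2-SVP to PBE0-D3(BJ)/def2-SVP//B3LYP-D3(BJ)/def2-SVP, in electronic energy in the gas phase, lowers the barrier, counted from the reactant at its lowest located minimum, by 1.3 kcal/mol. The second shift comes from another functional: going from B3LYP-D3(BJ)/def2-SVP to ωB97X-D/def2-SVP//B3LYP-D3(BJ)/def2-SVP, in electronic energy in the gas phase, lowers the barrier, counted from the reactant at its lowest located minimum, by 1.1 kcal/mol.

Last come the surroundings, with four continuum models in turn. The opening pair shares one solvent. At B3LYP-D3(BJ)/def2-SVP, in electronic energy, a conductor-like polarizable continuum model of acetonitrile in place of the gas phase raises the barrier, counted from the reactant at its lowest located minimum, by 1.2 kcal/mol. At B3LYP-D3(BJ)/def2-SVP, in electronic energy, the SMD (solvation model based on density) continuum model of acetonitrile in place of the gas phase moves the barrier, counted from the reactant at its lowest located minimum, by 0.7 kcal/mol: the two values count as about the same.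

The remaining pair shares another solvent. At B3LYP-D3(BJ)/def2-SVP, in electronic energy, a conductor-like polarizable continuum model of toluene in place of the gas phase moves the barrier, counted from the reactant at its lowest located minimum, by 0.6 kcal/mol: the two values count as about the same. At B3LYP-D3(BJ)/def2-SVP, in electronic energy, the SMD (solvation model based on density) continuum model of toluene in place of the gas phase moves the barrier, counted from the reactant at its lowest located minimum, by 0.2 kcal/mol: the two values count as about the same.

Where does the step lead? The path ends with a -5.0 kcal/mol reaction energy between the minima at the two ends of the path, in electronic energy at B3LYP-D3(BJ)/def2-SVP in the gas phase. The step carries a -10.8 kcal/mol reaction energy between the minima at the two ends of the path, in electronic energy at ωB97M-V/def2-TZVP//B3LYP-D3(BJ)/def2-SVP in the gas phase.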